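In `COC(=O)[C@@H](C)[c:7]1[n:2][s:4][c:1](=O)[o:6]1>>COC(=O)[C@@H](C)[C:7]#[N+:2][S-:4].O=[C:1]=[O:6]`, the bonds that have to break are C7-O6 and S4-C1, and no bond joins a pair of atoms that were apart on the reactant side. The step drawn here, read from left to right, is a loss of carbon dioxide from a 1,3,4-oxathiazol-2-one to a nitrile sulfide. The reactant `COC(=O)[C@@H](C)[c:7]1[n:2][s:4][c:1](=O)[o:6]1` is a five-membered ring of two carbons, one nitrogen, one sulfur and one oxygen, with an exocyclic oxygen on one ring carbon and a side chain on the other. C1 is the ring carbon with the exocyclic oxygen, and it stands between S4 and O6. C7 stands between O6 and N2 and carries the side chain, whose stereogenic carbon bears one hydrogen, a methyl group and a methyl ester group. The open-chain product `COC(=O)[C@@H](C)[C:7]#[N+:2][S-:4]` has C7-N2 drawn as a triple bond. There N2 carries a formal positive charge, and S4, bonded to N2 alone, carries a formal negative charge. C1-O6 rises to a double bond, and the second product `O=[C:1]=[O:6]` is carbon dioxide, in which C1 is the central atom between two oxygens.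

Only the level of the energy changes: the geometries are those of B3LYP-D3(BJ)/def2-SVP; each reaction energy is taken between the separate, relaxed molecules of the two sides; electronic energies in the gas phase are used throughout. The reaction energy of this step is 17.2 kcal/mol at B3LYP-D3(BJ)/def2-SVP, 23.6 kcal/mol at ωB97M-V/def2-TZVP; the shift is +6.4 kcal/mol. Over 261 counted steps of this class, the shift has a median of +7.5 kcal/mol, eight of ten from +6.1 kcal/mol to +9.0 kcal/mol; among those counted, this step lies inside that span. On a further step of the class, the estimate of the reaction energy at ωB97M-V/def2-TZVP is the value at B3LYP-D3(BJ)/def2-SVP plus 7.5 kcal/mol, give or take 1.5 kcal/mol (how far the span above reaches from its median); what the margin covers is the shift's spread among the counted steps, not the error of either level. Applied to this step, the rule turns 17.2 kcal/mol into 24.7 kcal/mol (plus 7.5 kcal/mol); the calculation at ωB97M-V/def2-TZVP has 23.6 kcal/mol, 1.1 kcal/mol away, inside the margin.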